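What stands on the reacting atoms in `COCC[C:5](=[O:1])[CH2:9][Si:4](C)(C)C>>COCC[C:5]([O:1][Si:4](C)(C)C)=[CH2:9]`? On the left, C5 carries the carbonyl oxygen O1, a methoxyethyl chain and the methylene carbon C9, and C9 carries silicon Si4 with its three methyl groups. On the right, that same silyl group sits on O1, and C9 has become a methylene end on C5. The step drawn here, read from left to right, is a 1,3-shift of a silyl group from carbon to oxygen. Reading the two sides against each other, Si4-O1 forms, Si4-C9 breaks, C5-O1 drops to a single bond and C9-C5 rises to a double bond.

What should such a shift cost? The forecaster reasoned that silicon would have to bind C9 and O1 at once in a tight cycle. It judged that this geometry would be the main cost of the barrier. It thought that silicon would bear five-coordinate surroundings better than carbon. And where should the step end? The forecaster reasoned that a much stronger silicon-oxygen bond would replace the silicon-carbon bond. It assumed that swapping the carbonyl double bond for a weaker carbon-carbon double bond would offset part of that gain. The product was expected to be the more stable isomer.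

A height means nothing until its terms are fixed. Energies are given in electronic energy at ωB97M-V/def2-TZVP//B3LYP-D3(BJ)/def2-SVP in the gas phase, unless something else is named, and a barrier is counted from the reactant at its lowest located minimum. On these terms the calculation arrives at a 35.0 kcal/mol barrier in electronic energy above the reactant at its lowest located minimum at ωB97M-V/def2-TZVP//B3LYP-D3(BJ)/def2-SVP in the gas phase. The blind forecast of 32.0 kcal/mol for the barrier in electronic energy above the reactant at its lowest located minimum at ωB97M-V/def2-TZVP//B3LYP-D3(BJ)/def2-SVP in the gas phase lies 3.0 kcal/mol under the calculated value.

Is that the only place to count from? The path begins at a minimum of its own, and the same saddle point carries a 30.3 kcal/mol barrier in electronic energy above the minimum at the reactant end of the path at ωB97M-V/def2-TZVP//B3LYP-D3(BJ)/def2-SVP in the gas phase.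

How much hangs on the method? Returning to the first zero, the barrier in electronic energy above the reactant at its lowest located minimum in the gas phase, always with the saddle point and the minima on both sides as optimised at B3LYP-D3(BJ)/def2-SVP, comes to 39.5 kcal/mol at B3LYP-D3(BJ)/def2-SVP, 38.4 kcal/mol at B3LYP-D3(BJ)/6-31G(d), 35.3 kcal/mol at M06-2X/def2-TZVP and 35.0 kcal/mol at ωB97M-V/def2-TZVP. Measured against the level of the geometries, two shifts can be named. In electronic energy in the gas phase, the change from B3LYP-D3(BJ)/def2-SVP to B3LYP-D3(BJ)/6-31G(d)//B3LYP-D3(BJ)/def2-SVP lowers the barrier, counted from the reactant at its lowest located minimum, by 1.1 kcal/mol. In electronic energy in the gas phase, the change from B3LYP-D3(BJ)/def2-SVP to M06-2X/def2-TZVP//B3LYP-D3(BJ)/def2-SVP lowers the barrier, counted from the reactant at its lowest located minimum, by 4.2 kcal/mol.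

And the surrounding medium? For acetonitrile, going from the gas phase to a conductor-like polarizable continuum model of acetonitrile at B3LYP-D3(BJ)/def2-SVP, in electronic energy, moves the barrier, counted from the reactant at its lowest located minimum, by 0.7 kcal/mol, which counts as about the same, and going from the gas phase to the SMD (solvation model based on density) continuum model of acetonitrile at B3LYP-D3(BJ)/def2-SVP, in electronic energy, moves the barrier, counted from the reactant at its lowest located minimum, by 0.4 kcal/mol, which counts as about the same. For toluene, going from the gas phase to a conductor-like polarizable continuum model of toluene at B3LYP-D3(BJ)/def2-SVP, in electronic energy, moves the barrier, counted from the reactant at its lowest located minimum, by 0.3 kcal/mol, which counts as about the same, and going from the gas phase to the SMD (solvation model based on density) continuum model of toluene at B3LYP-D3(BJ)/def2-SVP, in electronic energy, moves the barrier, counted from the reactant at its lowest located minimum, by 0.3 kcal/mol, which counts as about the same.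

Where does the step lead? The path shows a -9.2 kcal/mol reaction energy in electronic energy between the minima at the two ends of the path at ωB97M-V/def2-TZVP//B3LYP-D3(BJ)/def2-SVP in the gas phase. Its two minima also give a -7.7 kcal/mol reaction energy in electronic energy between the minima at the two ends of the path at B3LYP-D3(BJ)/def2-SVP in the gas phase. The two sides show a -6.1 kcal/mol reaction energy in electronic energy between the separate, relaxed molecules of the two sides at ωB97M-V/def2-TZVP//B3LYP-D3(BJ)/def2-SVP in the gas phase. On the energy of the whole step, the blind forecast of -9.0 kcal/mol for the reaction energy in electronic energy between the separate, relaxed molecules of the two sides at ωB97M-V/def2-TZVP//B3LYP-D3(BJ)/def2-SVP in the gas phase lies 2.9 kcal/mol under the calculated value.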